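Let us read the drawing, `C[C:7](N)([NH2:9])[NH:4][CH:6]=O>>[H]/[N:4]=[C:7](/C)N.O=[CH:6][NH2:9]`, before anything else. C7 carries a methyl group, two amino groups, one of which is N9, and the nitrogen N4. N4 in turn bears one hydrogen and the formyl carbon C6, which has its oxygen and one hydrogen. On the product side we see two molecules, `[H]/[N:4]=[C:7](/C)N` and `[NH2:9][CH:6]=O`. Setting the two sides next to each other, N9-C6 forms, N4-C6 breaks and C7-N9 breaks. C7-N4, drawn single in the reactant, rises to a double bond in the product. The four atoms N9, C7, N4 and C6 make up a ring of four at the saddle point.

What would one say with the structures alone? The forecaster reasoned that the formyl carbon is electrophilic and that N9 is a good nucleophile. It reasoned that the saddle point should look like an addition to the carbonyl group, so the forming bond should be close to a stretched single bond. The breaking bond from C7 to N9 was expected to lengthen appreciably with help from the other nitrogens on C7, but to be the less advanced of the two. For the barrier the forecaster thought of the cost of a four-membered ring and of cleaving a strong amide bond, and it expected the donors around C7 and two stable products to soften that cost.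

The RGD1 data set gives the saddle point and the energies: electronic energies at B3LYP-D3/TZVP in the gas phase, each side as the set optimised it, each molecule on its own. Ours, on the set's geometries, are the bond orders (Wiberg, IAO basis) and the IAO charges, at B3LYP-D3(BJ)/def2-SVP. The set assigned the saddle point to this reaction with a trained classifier, and it reports no path followed from it at a DFT level.

How long are the three bonds in the ring? The calculation gives 1.64 Å for N9-C6 and 1.61 Å for N4-C6 and 1.93 Å for C7-N9 at the transition state. On the forming bond: the forecast of 1.68 Å for N9-C6 is 0.04 Å longer than the calculated value and counts as a hit. On the bond from C7 to the departing nitrogen: the forecast of 1.82 Å for C7-N9 is 0.11 Å shorter than the calculated value and counts as a hit.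

How far has each come? In terms of bond order, N9-C6 stands at 56% of its change in bond order, and C7-N9 stands at 54% of its change in bond order. On these two bonds: the blind forecast that N9-C6 would be further along than C7-N9 at the transition state does not hold: N9-C6 and C7-N9 are about equally far along at the transition state. For the amide bond, N4-C6 stands at 39% of its change in bond order at the transition state, and at the transition state, C7-N9 is further along than N4-C6. The bond that gains order shows a bond order of 1.16 for C7-N4 at the transition state. Where does that place the saddle point between the two sides? The calculation says that the transition state is central, with a synchronicity of 0.89 at the transition state.

How high is the climb? The calculation gives a barrier above the reactant that comes to 51.0 kcal/mol. On this height: the blind forecast of 33.0 kcal/mol for the barrier lies 18.0 kcal/mol under the calculated value. Comparing the two sides, the calculation gives a reaction energy of 4.7 kcal/mol. For the way back it gives a reverse barrier above the separate products that comes to 46.4 kcal/mol.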